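The reactant `C[C:5](=[O:1])[O:9][C@H:8]1CC[CH2:4]1` is an acetate ester of a four-membered carbon ring. The ester oxygen O9 joins the acyl carbon C5 to the ring carbon C8, and C5 also bears a methyl group and the carbonyl oxygen O1. The ring neighbour of C8 is C4, a methylene carbon, and one of its hydrogens is H4. The products are `C[C:5](=[O:9])[OH:1]` and `[CH:4]1=[CH:8]CC1`. Reading reactant against products gives the bookkeeping. H4-O1 forms. H4-C4 breaks, and C8-O9 breaks as well. C4-C8 rises to a double bond inside the ring. Within the acetate, O9-C5 rises to a double bond and C5-O1 drops to a single bond, so the two oxygens exchange their roles. The six reacting atoms O1, C5, O9, C8, C4 and H4 close a ring of six atoms at the transition state.

From the structures one would expect a cyclic elimination without any intermediate, running through one transition state in one continuous stage. The forecaster reasoned that the four-membered ring would place the acetate and the hydrogen on neighbouring carbons in an arrangement that suits the cyclic array. The forecaster argued that the ring alkene product would be costly to make, and that part of this cost should already be felt at the transition state. It reasoned further that C8 carries only alkyl neighbours, so no special electronic help was expected for the positive character developing there. On the sequence, the forecaster judged that ionic character would develop at C8 at the outset, and it concluded that H4-C4 would change before H4-O1. The forecaster thought the transition state would be central.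

Two conventions are needed for the walk along the path. For the energies, barriers are counted from the minimum at the reactant end of the path; unless something else is named they are given in electronic energy, in the gas phase, at B3LYP-D3(BJ)/def2-SVP. For the bonds, the bond orders are of Wiberg's kind, in the IAO basis.

The place to look on the way up is the triangle of hydrogen, carbon and oxygen, and beside it the bond that ties the acetate to the ring: 49% into the stretch of the path in which the bonds change, the electronic energy at B3LYP-D3(BJ)/def2-SVP in the gas phase stands at 44.2 kcal/mol above the minimum at the reactant end of the path; H4-O1 is 1.50 Å long (bond order 0.17), H4-C4 is 1.14 Å long (0.69), C8-O9 is 1.98 Å long (0.53). What remains to be asked here is where the summit lies. The transition state comes at 60% of the stretch of the path in which the bonds change. Regarding that position, the blind forecast that the transition state would be central holds: judged by how far the bond changes have come, the transition state is central. The summit corresponds to a barrier in electronic energy above the minimum at the reactant end of the path at B3LYP-D3(BJ)/def2-SVP in the gas phase that comes to 48.1 kcal/mol. A single-point energy on the same geometry yields a barrier in electronic energy above the minimum at the reactant end of the path at ωB97M-V/def2-TZVP//B3LYP-D3(BJ)/def2-SVP in the gas phase that comes to 51.8 kcal/mol. For the height of the climb, the blind forecast of 48.0 kcal/mol for the barrier in electronic energy above the minimum at the reactant end of the path at B3LYP-D3(BJ)/def2-SVP in the gas phase came out 0.1 kcal/mol too low, which counts as a hit.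

The next question is how the three bonds that form or break are spaced along the path. For the acetate's link to the ring, C8-O9 is half changed at 53% of the stretch of the path in which the bonds change. For the hydrogen's old partner, H4-C4 is half changed at 59% of that stretch; for its new one, H4-O1 is half changed at 61% of that stretch. As to the sequence of the two bonds to hydrogen, the blind forecast that H4-C4 would change before H4-O1 along the path stays open: the calculation does not settle it.

Beyond the summit the things to inspect are again the hydrogen with its two partners and the acetate's link to the ring: 99% into the stretch of the path in which the bonds change, the electronic energy at B3LYP-D3(BJ)/def2-SVP in the gas phase stands at 31.2 kcal/mol above the minimum at the reactant end of the path; H4-O1 is 0.99 Å long (bond order 0.75), H4-C4 is 1.80 Å long (0.08), C8-O9 is 2.27 Å long (0.06). The blind forecast that the path would run in one stage holds: the path has a single stage.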